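`c1ccc([C:4](=[O:1])[N-:9][N+:8]#[C:6]c2cccnc2)cc1`

Which groups sit on or next to the reacting atoms? C4 is a carbonyl carbon and bears a phenyl ring. C6 bears a pyridine ring, attached at a ring carbon with one further ring carbon between it and the ring nitrogen. Neither C4 nor C6 carries a hydrogen. The step as drawn, with its labels, is `c1ccc([C:4](=[O:1])[N-:9][N+:8]#[C:6]c2cccnc2)cc1>>c1ccc(-[c:4]2[o:1][c:6](-c3cccnc3)[n:8][n:9]2)cc1`.

As drawn, from left to right, this step is a ring closure of an N-acyl nitrile imine to a 1,3,4-oxadiazole.

What is the molecule on the left? It is an open chain of five atoms in the order O1, C4, N9, N8, C6, with a phenyl ring at one carbon and a pyridine ring at the other. O1 is the carbonyl oxygen, N9 has a formal negative charge, N8 has a formal positive charge, and a triple bond joins N8 to C6.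

What is the molecule on the right? It is one uncharged molecule made of the same atoms, in which the chain has become a five-membered oxadiazole ring, with O1 as its one oxygen and N8 and N9 as its two adjacent nitrogens.

Which bond is new? C6-O1 forms and closes the ring, joining the two ends of the chain. No bond breaks as drawn.

What becomes of the bonds in between? Read with alternating ring bonds, the right side shows three changes of order. C4-O1 drops to a single bond. N9-C4 rises to a double bond. C6-N8 drops from a triple to a double bond. The formal charges on N8 and N9 are gone.

The class is one in which one molecule becomes another; a reaction energy here is the product side's energy less the reactant side's, taken between the reactant and the product, each at its lowest located minimum; energies, geometries and harmonic frequencies alike come from B3LYP-D3(BJ)/def2-SVP, gas phase; 298.15 K, every species an ideal gas at 1 atm. This step's reaction energy is -32.7 kcal/mol in electronic energy and -29.0 kcal/mol in free energy: a correction of +3.7 kcal/mol. Zero-point energy and thermal enthalpy give +0.7 kcal/mol of the correction, the entropy term +3.0 kcal/mol. Across all classes, over 14,077 computed steps in which one molecule becomes another (none larger than 26 non-hydrogen atoms), 0.0 kcal/mol is the median correction, and from -1.7 kcal/mol to +2.8 kcal/mol lie four in five; a step of an unknown class can go by its electronic reaction energy alone, give or take 2.8 kcal/mol. In this one class 134 steps are counted: median correction +3.7 kcal/mol, four fifths of them between +3.3 kcal/mol and +4.4 kcal/mol; this step lies inside that range. To estimate the reaction energy in free energy of a further step of this class, add 3.7 kcal/mol to its electronic reaction energy and allow 0.7 kcal/mol, that range's farthest reach from its median; a margin here is on the correction alone, not on the reaction energy's own accuracy. Worked on this step, the rule by the count of molecules keeps -32.7 kcal/mol; computed: -29.0 kcal/mol; 3.7 kcal/mol apart, outside the count's margin of 2.8 kcal/mol. The class's rule on this step: -32.7 kcal/mol plus 3.7 kcal/mol gives -29.0 kcal/mol, which is the computed value to the tenth; of the two the class's rule lands nearer. With the geometries unchanged, a better level, ωB97M-V/def2-TZVP, gives this step an electronic reaction energy of -41.7 kcal/mol.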